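How high is the barrier for this ring closure, and how far does it differ from one setting of the calculation to another?

Start with the structures. In `CC(C)/[CH:2]=[S+:6]/[O-:3]` the carbon C2 carries an isopropyl group and one hydrogen, and it is double-bonded to S6. S6 bears the formal positive charge and also holds O3, which bears the formal negative charge. That gives a chain of three atoms, C2, S6 and O3, with carbon at one end and oxygen at the other. The partner `[CH:1]#[CH:8]` is acetylene: C1 and C8 are joined by a triple bond, each carries one hydrogen, and no other group sits on either carbon.

Now read the product, `CC(C)[C@H:2]1[S:6][O:3][CH:8]=[CH:1]1`. Three atoms from one partner and two from the other make a ring of five atoms, and the ring runs C2, S6, O3, C8, C1 and back to C2. The new bonds appear at the ends of the chain: C2 bonds to C1 and O3 bonds to C8, so two bonds form. C2-S6 drops to a single bond, and C1-C8 drops from a triple to a double bond. The formal charges are gone in the product, where S6 and O3 are neutral ring atoms joined by a single bond. C2 carries four different substituents there: its hydrogen, the isopropyl group, S6 and C1. At the transition state the reacting atoms form a ring of five atoms, so the question of height is a question about that one saddle point.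

Each number in a solvent rests on single points at the gas-phase geometries, in electronic energy at B3LYP-D3(BJ)/def2-SVP, and is set against the gas phase; the barrier is counted from the complex of the two partners; up to 0.5 kcal/mol counts as about the same. For the closure of this ring, the calculation gives a barrier of 18.5 kcal/mol in the gas phase. The conductor-like model raises the barrier by 0.6 kcal/mol in acetonitrile and raises it by 0.4 kcal/mol in toluene: the second counts as about the same as in the gas phase. The isopropyl group on C2 takes no part in the bonds that change. SMD lowers the barrier by 0.3 kcal/mol in acetonitrile and lowers it by 0.4 kcal/mol in toluene: both count as about the same as in the gas phase. C1 and C8 each keep their one hydrogen in the product. The two continuum models part most for acetonitrile: SMD gives a barrier 0.9 kcal/mol lower than the conductor-like model. By charge is meant the IAO charge. The labelled atoms are C1 and C8 of acetylene and C2, S6 and O3 of the other partner: C2-C1 and O3-C8 form, C2-S6 drops to a single bond, C1-C8 drops from a triple to a double bond, and S6-O3 is drawn single on both sides. At the transition state the labelled atoms bear 0.44 e less charge, signs aside, than at the reactant end of the path. Of every 100 steps computed alike whose labelled atoms bear over 0.10 e less charge, signs aside, at the transition state, acetonitrile in the conductor-like model lowers the barrier in 30, leaves it about the same in 35 and raises it in 35: this step is one of the 35 with the higher barrier; in SMD acetonitrile leaves this step's barrier about the same.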